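Start with the bonds to be made and broken, and read them off the labels in this reaction: `CC(C)/[CH:7]=[S+:5]/[O-:9].C/[CH:8]=[CH:6]\C=O>>CC(C)[C@@H:7]1[S:5][O:9][C@@H:6](C=O)[C@H:8]1C`. As drawn, from left to right, this step is a 1,3-dipolar cycloaddition of a sulfine (a thiocarbonyl oxide) to an alkene. Which bonds have to be made? You need two new ones, C7-C8 and O9-C6. And what about breaking? Look at the two double bonds: C7-S5 drops to a single bond, and C8-C6 drops to a single bond.

Who brings these atoms? Take the sulfine first, `CC(C)/[CH:7]=[S+:5]/[O-:9]`. You can see that C7 carries one hydrogen and an isopropyl group and is doubly bonded to S5. S5 carries the formal positive charge and is joined by a single bond to O9, which carries the formal negative charge. Now the alkene, `C/[CH:8]=[CH:6]\C=O`. Here C8 carries one hydrogen and a methyl group, C6 carries one hydrogen and a formyl group, and those two groups are drawn cis across the C8-C6 double bond.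

Where does each new bond land? C7 and O9 are the two ends of the sulfine's three-atom unit, and S5 stands between them. C7 bonds to C8, the carbon with the methyl group, and O9 bonds to C6, the carbon with the formyl group.

What do you get? The product, `CC(C)[C@@H:7]1[S:5][O:9][C@@H:6](C=O)[C@H:8]1C`, has a new five-membered ring made of S5, O9, C6, C8 and C7. S5 and O9 are neutral in it, and C7, C8 and C6 are each drawn as a stereocentre.

Geometries from B3LYP-D3(BJ)/def2-SVP; on them electronic energies in the gas phase, barriers from the separated molecules. +9.1 kcal/mol: by so much this step's barrier moves from B3LYP-D3(BJ)/def2-SVP, 8.6 kcal/mol, to B3LYP-D3(BJ)/def2-TZVP, 17.7 kcal/mol. Eight of ten of the 423 steps of its class computed alike show a move between +7.8 kcal/mol and +11.0 kcal/mol, with a median of +9.3 kcal/mol: this step lies inside that span. A next step of this class computed alike: its barrier at B3LYP-D3(BJ)/def2-SVP plus the class's median, give or take 1.7 kcal/mol, is what to expect at B3LYP-D3(BJ)/def2-TZVP: it held in eight of ten or more of these steps. This step's own sum, 17.9 kcal/mol, misses its barrier at B3LYP-D3(BJ)/def2-TZVP by 0.2 kcal/mol: within the allowance.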